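The forecaster thought of `CC(C)c1cc[c:8]([O:5]/[CH:9]=[N:2]/C)nc1>>CC(C)c1cc[c:8]([N:2](C)[CH:9]=[O:5])nc1` as a ring moving from oxygen to nitrogen inside one molecule. As drawn, from left to right, this step is a Chapman rearrangement. On the left, C8 of the pyridine ring carries O5, O5 is bonded to C9, and C9 is doubly bonded to N2, which bears a methyl group. C8 stands next to the ring nitrogen, and an isopropyl group sits on another ring carbon. The six-membered ring stays intact on both sides, and C9 bears one hydrogen on both sides. On the right, N2 holds C8, the methyl group and C9, and C9 is doubly bonded to O5. C8-N2 forms and C8-O5 breaks in this step. O5-C9 rises to a double bond and C9-N2 drops to a single bond.

The forecaster reasoned that N2 would attack C8 while C8-O5 was breaking, in a single concerted move. It pictured a cyclic transition state spanning C8, O5, C9 and N2. The ring nitrogen should take up negative charge arriving at C8, and that should make the migration easier than for a plain phenyl ring. The methyl group should leave N2 a reasonable attacker. The forecaster argued that the cyclic arrangement would force N2 to reach C8 at a poor angle. The forecaster expected a barrier below that of an unactivated ring, though still a demanding one. The forecaster expected both partial bonds to be long at the saddle point, with C8-O5 moderately stretched and C8-N2 still longer. The forecaster reasoned that the cyclic arrangement would keep bond breaking and bond making roughly equally advanced, and it concluded that the transition state would be central.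

The geometry at the ends of the path and at the saddle point comes first. The reactant minimum has a C8-O5 distance of 1.38 Å at the reactant end of the path, and the optimised saddle point has a C8-O5 distance of 1.75 Å at the transition state. The forecast of 1.85 Å for C8-O5 is 0.10 Å longer than the calculated value and counts as a hit. Turning to the forming bond, the saddle point has a C8-N2 distance of 1.87 Å. The forecast of 2.00 Å for C8-N2 is 0.13 Å longer than the calculated value and counts as a hit. The product structure has a C8-N2 distance of 1.42 Å at the product end of the path.

Charges and bond orders give a second view of the same structures, and charges are IAO charges and bond orders are Wiberg bond orders in the IAO basis, at B3LYP-D3(BJ)/def2-SVP. The oxygen O5 starts with a charge of -0.32 e on O5 at the reactant end of the path and reaches a charge of -0.39 e on O5 at the transition state. The nitrogen N2 starts with a charge of -0.31 e on N2 at the reactant end of the path and reaches a charge of -0.24 e on N2 at the transition state. At the saddle point the calculation has C8-N2 with a bond order of 0.47 and C8-O5 with a bond order of 0.52. The two bonds to C9 show O5-C9 with a bond order of 1.32 and C9-N2 with a bond order of 1.60.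

The next question is where the saddle point stands between the two ends of the path. C8-N2 stands at 44% of its change in bond order, and C8-O5 stands at 46% of its change in bond order. The two forming and breaking bonds have made 45% of their change in bond order on average. C8-O5 and C8-N2 are about equally far along at the transition state, with a synchronicity of 0.98 at the transition state. The path runs in one stage. The blind forecast that the transition state would be central holds: this is a central transition state.

Energy is the last question, and what follows is electronic energy at ωB97M-V/def2-TZVP on geometries from B3LYP-D3(BJ)/def2-SVP in the gas phase, with each barrier counted from the minimum at the reactant end of the path, wherever nothing else is named. The balance of the whole step is a reaction energy that comes to -20.8 kcal/mol between the minima at the two ends of the path, in electronic energy at ωB97M-V/def2-TZVP//B3LYP-D3(BJ)/def2-SVP in the gas phase. The barrier, counted from the reactant at its lowest located minimum, falls by 1.5 kcal/mol on the way from the gas phase into the SMD (solvation model based on density) continuum model of toluene, at B3LYP-D3(BJ)/def2-SVP, in electronic energy. The barrier, counted from the reactant at its lowest located minimum, falls by 2.4 kcal/mol on the way from the gas phase into the SMD (solvation model based on density) continuum model of acetonitrile, at B3LYP-D3(BJ)/def2-SVP, in electronic energy. For the height itself, level after level on the same structures (the saddle point and the minima on both sides, from B3LYP-D3(BJ)/def2-SVP), the barrier in electronic energy above the minimum at the reactant end of the path in the gas phase reads 39.8 kcal/mol at B3LYP-D3(BJ)/def2-SVP, 40.7 kcal/mol at B3LYP/6-31G(d), 40.0 kcal/mol at B3LYP-D3(BJ)/def2-TZVP, 41.5 kcal/mol at ωB97X-D/6-311+G(d,p) and 41.7 kcal/mol at ωB97M-V/def2-TZVP. The blind forecast of 32.0 kcal/mol for the barrier in electronic energy above the minimum at the reactant end of the path at ωB97M-V/def2-TZVP//B3LYP-D3(BJ)/def2-SVP in the gas phase lies 9.7 kcal/mol under the calculated value.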